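The bonds to make, in `Fc1ccc([N:6]=[N+:8]=[N-:7])cc1.C[C:5]#[C:2]c1ccoc1>>C[c:5]1[n:7][n:8][n:6](-c2ccc(F)cc2)[c:2]1-c1ccoc1`: N6-C2 and N7-C5, two new bonds, with no bond drawn as breaking. N6, N8 and N7 are the three nitrogens of the azide in `[N-:7]=[N+:8]=[N:6]c1ccc(F)cc1`, with N8 in the middle and N7 at the terminal end. C2 and C5 are the two carbons of the triple bond in `C[C:5]#[C:2]c1ccoc1`; C2 carries the furan ring and C5 the methyl group. N6 ends up bonded to C2, N7 ends up bonded to C5, and N8 links the two nitrogens. The product `Cc1nnn(-c2ccc(F)cc2)c1-c1ccoc1` has a five-membered ring of three nitrogens and two carbons. This pairing of atoms is the same in all four members, and the partner with the triple bond is the same too.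

What differs is the group on N6, and N6 is itself one of the reacting atoms. The azides to compare are the 4-fluorophenyl member `[N-:7]=[N+:8]=[N:6]c1ccc(F)cc1`, the cyanomethyl member `N#CC[N:6]=[N+:8]=[N-:7]`, the methylsulfonyl member `CS(=O)(=O)[N:6]=[N+:8]=[N-:7]` and the trimethylsilyl member `C[Si](C)(C)[N:6]=[N+:8]=[N-:7]`. Grouped by the atom bonded to N6, the 4-fluorophenyl and cyanomethyl members have carbon there, a ring carbon in one and a methylene carbon in the other. The methylsulfonyl member has sulfur and the trimethylsilyl member has silicon. In each product the group stands on the ring nitrogen next to C2, the carbon with the furan ring.

Open questions for these notes: how high is the climb in each member, how evenly do the two new bonds come in, and which other quantity changes from member to member along with the barrier?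

The climb comes first. Unless something else is named, an energy here is an electronic energy at ωB97M-V/def2-TZVP on geometries from B3LYP-D3(BJ)/def2-SVP in the gas phase and a barrier is counted from the separated molecules. In rising order of the barrier in electronic energy above the separated molecules at ωB97M-V/def2-TZVP//B3LYP-D3(BJ)/def2-SVP in the gas phase: the cyanomethyl member, 18.7 kcal/mol; the 4-fluorophenyl member, 19.8 kcal/mol; the methylsulfonyl member, 20.9 kcal/mol; the trimethylsilyl member, 23.1 kcal/mol. The calculation gives a range of 4.4 kcal/mol between the lowest and the highest value of the barrier in electronic energy above the separated molecules at ωB97M-V/def2-TZVP//B3LYP-D3(BJ)/def2-SVP in the gas phase in the series.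

Now to the transition states, where the charges are IAO charges and the bond orders are of Wiberg's kind, in the IAO basis, at B3LYP-D3(BJ)/def2-SVP. How far have the forming bonds come? The transition state is early in all four members. For the pair with carbon on N6, on average the two forming bonds stand at 22% of their change in bond order at the transition state of the 4-fluorophenyl member, and on average the two forming bonds stand at 21% of their change in bond order at the transition state of the cyanomethyl member. For the sulfur and silicon groups, on average the two forming bonds stand at 23% of their change in bond order at the transition state of the methylsulfonyl member, and on average the two forming bonds stand at 24% of their change in bond order at the transition state of the trimethylsilyl member.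

How evenly do the two new bonds come in? In rising order of the synchronicity at the transition state: the methylsulfonyl member, 0.75; the 4-fluorophenyl member, 0.81; the trimethylsilyl member, 0.91, and the cyanomethyl member, 0.92, about the same. Two members get a note of their own here: N7-C5 and N6-C2 are about equally far along at the transition state of the cyanomethyl member, and N7-C5 and N6-C2 are about equally far along at the transition state of the trimethylsilyl member.

The varied group sits directly on N6, the natural atom to check for charge. In rising order of the charge on N6 at the transition state: the methylsulfonyl member, -0.49 e; the trimethylsilyl member, -0.44 e; the cyanomethyl member, -0.22 e; the 4-fluorophenyl member, -0.19 e. Does the charge on N6 go along with the barrier here? Among the four members, in four of the six pairs that differ in both, the lower barrier in electronic energy above the separated molecules at ωB97M-V/def2-TZVP//B3LYP-D3(BJ)/def2-SVP in the gas phase goes with the less negative charge on N6 at the transition state, in the other two with the more negative: the two do not go one way together. The other reacting atoms come next. N7 is the terminal nitrogen, the one that bonds to C5. In rising order of the charge on N7 at the transition state: the trimethylsilyl member, -0.20 e; the 4-fluorophenyl member, -0.15 e, and the cyanomethyl member, -0.14 e, and the methylsulfonyl member, -0.13 e, about the same. C2 is the carbon that bonds to N6. In rising order of the charge on C2 at the transition state: the trimethylsilyl member, -0.05 e, and the 4-fluorophenyl member, -0.04 e, and the cyanomethyl member, -0.04 e, about the same; the methylsulfonyl member, 0.00 e.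

The last quantity to check is the reaction energy of each member, from the two starting molecules to the ring. In rising order of the reaction energy in electronic energy between the separate, relaxed molecules of the two sides at ωB97M-V/def2-TZVP//B3LYP-D3(BJ)/def2-SVP in the gas phase: the cyanomethyl member, -73.0 kcal/mol; the 4-fluorophenyl member, -70.6 kcal/mol; the trimethylsilyl member, -64.9 kcal/mol; the methylsulfonyl member, -63.3 kcal/mol. Does the reaction energy go along with the barrier here? Among the four members, in five of the six pairs that differ in both, the lower barrier in electronic energy above the separated molecules at ωB97M-V/def2-TZVP//B3LYP-D3(BJ)/def2-SVP in the gas phase goes with the lower reaction energy between the separate, relaxed molecules of the two sides, in the other one with the higher.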